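Start with the groups on the drawing, `C[Si](C)(C)C[C:4](=[CH2:8])[CH-:3][N+:1]#[C:5]C>>C[Si](C)(C)C[C:4]1=[CH:3][N:1]=[C:5](C)[CH2:8]1`: C5 carries a methyl group, and C4, the neighbour of C8, carries a trimethylsilylmethyl group. As drawn, from left to right, this step is a 1,5-electrocyclisation of a C-vinyl nitrile ylide. The silicon atom of that group carries three methyl groups and is joined to C4 through one methylene carbon, so it stands outside the reacting chain. The left-hand molecule is an open chain with formal charges: N1 is positive, and C3, which carries one hydrogen, is negative. N1 stands between C3 and C5 and is drawn with a triple bond to C5. On its other side, C3 is bonded to C4, which has a double bond to C8, a methylene end with two hydrogens. C5 and C8 are the two ends of a chain of five atoms: C8, C4, C3, N1 and C5. The right-hand molecule, `C[C:5]1=[N:1][CH:3]=[C:4](C[Si](C)(C)C)[CH2:8]1`, is neutral and has a five-membered ring of four carbons and one nitrogen. The one new bond is C5-C8, and no bond breaks. C4-C8 drops to a single bond, and C3-C4 rises to a double bond. C5-N1 is drawn triple on the left and double on the right.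

The energies are electronic, in the gas phase; reaction energies are differences between the reactant and the product, each at its lowest located minimum; the geometries come from B3LYP-D3(BJ)/def2-SVP and stay the same at both levels. At B3LYP-D3(BJ)/def2-SVP this step's reaction energy is -39.6 kcal/mol; at B3LYP-D3(BJ)/def2-TZVP it is -38.7 kcal/mol: the reaction energy shifts by +0.9 kcal/mol. Among the 99 steps counted for this class, the median shift is +1.2 kcal/mol, with eight of ten between +0.6 kcal/mol and +1.9 kcal/mol; this step is among those counted and lies inside that span. With a further step of this class in hand, the class's rule gives its reaction energy at B3LYP-D3(BJ)/def2-TZVP as the one at B3LYP-D3(BJ)/def2-SVP plus 1.2 kcal/mol, allowing 0.7 kcal/mol, that span's farthest reach from its median; what the margin covers is the shift's spread among the counted steps, not the error of either level. This step by the rule: -39.6 kcal/mol plus 1.2 kcal/mol comes to -38.4 kcal/mol; the calculation at B3LYP-D3(BJ)/def2-TZVP has -38.7 kcal/mol; the difference, 0.3 kcal/mol, is inside the margin. This step's reaction energy is better taken from ωB97M-V/def2-TZVP, which on the same geometries gives -48.5 kcal/mol.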